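This discussion takes up two members at the outset: the trifluoromethyl member, `FC(F)(F)[C:5]([CH:9]=[CH2:1])=[CH2:2].COC(=O)[CH:3]=[CH2:8]>>COC(=O)[C@H:3]1[CH2:2][C:5](C(F)(F)F)=[CH:9][CH2:1][CH2:8]1`, and the methoxy member, `CO[C:5]([CH:9]=[CH2:1])=[CH2:2].COC(=O)[CH:3]=[CH2:8]>>COC(=O)[C@@H:3]1[CH2:2][C:5](OC)=[CH:9][CH2:1][CH2:8]1`. Each joins a substituted diene to the same alkene, `C=CC(=O)OC`, and the four further members depart from these two at one position alone, the group on C5. How high is the barrier in each member, how far have the reacting bonds come at the transition state, and which other quantity changes from member to member along with the barrier? These questions remain open until the structures have been read.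

All six members share one bond-making pattern. C1 of the diene bonds to C8 of the alkene, and C2 of the diene bonds to C3, the alkene carbon that bears the ester group. Two bonds form, C1-C8 and C2-C3, and the reacting atoms form a ring of six atoms. C9-C5 rises to a double bond, while C1-C9, C5-C2 and C8-C3 each drop to a single bond.

The varied group stands on C5, which is itself bonded to C2 and to C9. C2 therefore lies one bond from C5, and C1 lies two bonds from it through C9. The alkene is the same throughout, so C3 and C8 carry the same groups in every member. As drawn, the six fall into three sets by the atom that joins the group to C5. That atom is carbon in the methyl member `C=CC(=C)C`, the ethyl member `C=CC(=C)CC` and the trifluoromethyl member. It is oxygen in the methoxy member. It is the halogen itself in the fluoro member `C=CC(=C)F` and the chloro member `C=CC(=C)Cl`.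

Now the heights of the barriers. What follows is electronic energy at ωB97M-V/def2-TZVP on geometries from B3LYP-D3(BJ)/def2-SVP in the gas phase wherever nothing else is named, with each barrier counted from the separated molecules. Each member's transition state is the exo one; the endo paths are not compared here. The lowest barrier in electronic energy above the separated molecules at ωB97M-V/def2-TZVP//B3LYP-D3(BJ)/def2-SVP in the gas phase in the series is 14.9 kcal/mol, for the trifluoromethyl member. The highest barrier in electronic energy above the separated molecules at ωB97M-V/def2-TZVP//B3LYP-D3(BJ)/def2-SVP in the gas phase in the series is 19.9 kcal/mol, for the methoxy member. Across the six stands a range of 5.0 kcal/mol between the lowest and the highest value of the barrier in electronic energy above the separated molecules at ωB97M-V/def2-TZVP//B3LYP-D3(BJ)/def2-SVP in the gas phase in the series. Within the set joined through carbon, the barrier in electronic energy above the separated molecules at ωB97M-V/def2-TZVP//B3LYP-D3(BJ)/def2-SVP in the gas phase for the methyl member, 18.4 kcal/mol, and that for the ethyl member, 17.5 kcal/mol, are about the same. For the two halogens, the barrier in electronic energy above the separated molecules at ωB97M-V/def2-TZVP//B3LYP-D3(BJ)/def2-SVP in the gas phase for the chloro member, 17.2 kcal/mol, is lower than that for the fluoro member, 18.6 kcal/mol.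

Where along the path do these saddle points lie? By bond order is meant the Wiberg bond order in the IAO basis, by charge the IAO charge, at B3LYP-D3(BJ)/def2-SVP. The transition state is early in all six members. On the two new bonds, the calculation finds that C1-C8 stands at 39% of its change in bond order at the transition state of the trifluoromethyl member, and that C2-C3 stands at 29% of its change in bond order. For the other of the two opening cases, C1-C8 stands at 45% of its change in bond order at the transition state of the methoxy member, and C2-C3 stands at 29% of its change in bond order. The optimised structures have C2-C3 measuring 2.38 Å at the transition state of the trifluoromethyl member and C2-C3 measuring 2.41 Å at the transition state of the methoxy member.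

Now the reaction energies. The set joined through carbon begins with a reaction energy for the methyl member of -47.1 kcal/mol in electronic energy between the separate, relaxed molecules of the two sides at ωB97M-V/def2-TZVP//B3LYP-D3(BJ)/def2-SVP in the gas phase. Beside it stands a reaction energy for the ethyl member of -47.4 kcal/mol in electronic energy between the separate, relaxed molecules of the two sides at ωB97M-V/def2-TZVP//B3LYP-D3(BJ)/def2-SVP in the gas phase. The third of that set has a reaction energy for the trifluoromethyl member of -50.2 kcal/mol in electronic energy between the separate, relaxed molecules of the two sides at ωB97M-V/def2-TZVP//B3LYP-D3(BJ)/def2-SVP in the gas phase. With oxygen on C5 there stands a reaction energy for the methoxy member of -46.6 kcal/mol in electronic energy between the separate, relaxed molecules of the two sides at ωB97M-V/def2-TZVP//B3LYP-D3(BJ)/def2-SVP in the gas phase. A halogen on C5 comes with a reaction energy for the fluoro member of -46.8 kcal/mol in electronic energy between the separate, relaxed molecules of the two sides at ωB97M-V/def2-TZVP//B3LYP-D3(BJ)/def2-SVP in the gas phase. The second halogen has a reaction energy for the chloro member of -48.0 kcal/mol in electronic energy between the separate, relaxed molecules of the two sides at ωB97M-V/def2-TZVP//B3LYP-D3(BJ)/def2-SVP in the gas phase. Does the reaction energy go along with the barrier here?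

Among the six members, in every pair that differs in both, the lower barrier in electronic energy above the separated molecules at ωB97M-V/def2-TZVP//B3LYP-D3(BJ)/def2-SVP in the gas phase goes with the lower reaction energy between the separate, relaxed molecules of the two sides; in five further pairs the barrier differs though the reaction energy does not.

Now the charge on C2, the diene carbon bonded to C5. The set joined through carbon shows a charge of -0.26 e on C2 at the transition state of the methyl member, a charge of -0.26 e on C2 at the transition state of the ethyl member and a charge of -0.24 e on C2 at the transition state of the trifluoromethyl member. The remaining three show a charge of -0.33 e on C2 at the transition state of the methoxy member, a charge of -0.31 e on C2 at the transition state of the fluoro member and a charge of -0.27 e on C2 at the transition state of the chloro member. Does the charge on C2 at the transition state go along with the barrier?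

Among the six members, in every pair that differs in both, the lower barrier in electronic energy above the separated molecules at ωB97M-V/def2-TZVP//B3LYP-D3(BJ)/def2-SVP in the gas phase goes with the less negative charge on C2 at the transition state; in four further pairs the barrier differs though that charge does not.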